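`[H]/N=C(\C)[C:7]1=[CH:9][CH2:8]/[C:6]1=N/[H]`

One bond has to break: C8-C6 breaks, and with it the four-membered ring of `[H]/N=C(\C)[C:7]1=[CH:9][CH2:8]/[C:6]1=N/[H]` opens. No new bond between atoms is made. The other changes run around the carbon frame. C8-C9 rises to a double bond, C7-C9 drops to a single bond, and C6-C7 rises to a double bond. What comes out is the open chain `[H]/N=C(\C)[C:7]([CH:9]=[CH2:8])=[C:6]=N`, in which C7 carries a vinyl group made of C9 and C8, and C6 sits between two double bonds.

Which atoms take part at the saddle point? They are C6, C7, C9 and C8, and at the saddle point the reacting atoms form a ring of four atoms. The methyl-bearing imine group on C7 keeps its bonds as drawn on both sides of the step.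

How high is the climb, and by how much does the number move when the level changes? The convention comes before any energy: the level is B3LYP-D3(BJ)/def2-SVP in the gas phase and the energies are given in electronic energy, unless something else is named; a barrier is counted from the minimum at the reactant end of the path. The saddle point and the minima on both sides were optimised at that level, and each other level is a single point on those structures.

What happens when the dispersion term is left off and the basis set is kept? The calculation gives a plain answer: set against B3LYP-D3(BJ)/def2-SVP, B3LYP/def2-SVP//B3LYP-D3(BJ)/def2-SVP moves the barrier, counted from the minimum at the reactant end of the path, by 0.5 kcal/mol, which counts as about the same, both in electronic energy in the gas phase.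

What happens on going over to the next level? Here the calculation finds that, set against B3LYP-D3(BJ)/def2-SVP, M06-2X/def2-TZVP//B3LYP-D3(BJ)/def2-SVP raises the barrier, counted from the minimum at the reactant end of the path, by 1.8 kcal/mol, both in electronic energy in the gas phase.

And the third of the other levels? For this one the calculation finds that, set against B3LYP-D3(BJ)/def2-SVP, ωB97M-V/def2-TZVP//B3LYP-D3(BJ)/def2-SVP raises the barrier, counted from the minimum at the reactant end of the path, by 2.7 kcal/mol, both in electronic energy in the gas phase.

Where do the barriers themselves stand, taken in the same order of levels? According to the calculation, keeping the structures of the saddle point and of the minima on both sides as B3LYP-D3(BJ)/def2-SVP gave them, the barrier in electronic energy above the minimum at the reactant end of the path in the gas phase is 34.3 kcal/mol at B3LYP-D3(BJ)/def2-SVP, 34.7 kcal/mol at B3LYP/def2-SVP, 36.1 kcal/mol at M06-2X/def2-TZVP and 37.0 kcal/mol at ωB97M-V/def2-TZVP.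

How does the open chain lie against the ring? At the geometry's own level the calculation gives a reaction energy in electronic energy between the minima at the two ends of the path at B3LYP-D3(BJ)/def2-SVP in the gas phase that comes to 2.1 kcal/mol. Next comes a reaction energy in electronic energy between the minima at the two ends of the path at B3LYP/def2-SVP//B3LYP-D3(BJ)/def2-SVP in the gas phase that comes to 2.4 kcal/mol. The third level in the order yields a reaction energy in electronic energy between the minima at the two ends of the path at M06-2X/def2-TZVP//B3LYP-D3(BJ)/def2-SVP in the gas phase that comes to 1.8 kcal/mol. The fourth level yields a reaction energy in electronic energy between the minima at the two ends of the path at ωB97M-V/def2-TZVP//B3LYP-D3(BJ)/def2-SVP in the gas phase that comes to 3.9 kcal/mol.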